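The substrate and the cyclohexanone proline enamine meet in `O(C(=O)C1[C@@H]([C@@H]([C@H](OC=1)C)[CH:2]=[O:1])CC(=O)OCC)C.C1C[CH:5]=[C:8](CC1)[N:4]1CCC[C@H]1[C:11]([OH:7])=O>>C1[C@@H]([C:11]([O-:7])=O)/[N+:4](CC1)=[C:8]1\[C@H:5](CCCC1)[C@H:2]([OH:1])[C@H]1[C@H](C(=CO[C@@H]1C)C(OC)=O)CC(OCC)=O`. The substrate contains a six-membered ring with one ring oxygen. Its aldehyde group, C2 double-bonded to O1, sits on a carbon of that ring, and the two neighbouring ring carbons carry a methyl group and a side chain ending in an ethyl ester. In the enamine, C5 is a ring carbon bearing one hydrogen and double-bonded to C8, and C8 carries N4, the ring nitrogen of proline. The carbon next to N4 holds the carboxylic acid group, whose O7 bears H7. What happens here is an addition of a proline enamine to an aldehyde.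

Between the two sides, C2-C5 and O1-H7 form and H7-O7 breaks. C8-C5 drops to a single bond, N4-C8 becomes a double bond, and C2-O1 turns into a single bond. The product is drawn with a positive charge on N4 and a negative charge on O7. How high is the barrier of this step, and how far does its value move with the kind of energy and with the zero of the count?

In what comes next, the frame is the setting: gas-phase electronic energy, with barriers counted from the separated molecules, unless noted. The origin of both energies and geometries is OrbMol v2, which is a neural network potential. The calculation yields a barrier that comes to 5.6 kcal/mol above the isolated molecules, in electronic energy. A single starting conformer underlies the barrier.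

What does free energy do to this value? The treatment of low modes after Grimme places each vibration's entropy between that of a harmonic oscillator and that of a free rotor, closer to the rotor the softer the vibration, and keeps zero-point energy and enthalpy harmonic. On the scale of free energy (298 K and 1 atm, low modes treated after Grimme), the barrier counted from the separate molecules stands 15.9 kcal/mol above its value in electronic energy. The value of this kind is a barrier that comes to 21.5 kcal/mol above the isolated molecules, in free energy.

From where is the barrier counted? The two partners offer two zeros: the molecules apart, or the pair bound to each other. From the partners' complex the electronic barrier is 13.0 kcal/mol higher than from the separate molecules. The second zero gives a barrier that comes to 18.6 kcal/mol above the complex of the two partners, in electronic energy. Beside it stands a barrier that comes to 19.5 kcal/mol above the two partners' complex, in free energy.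

Where does the step lead? The step has a -2.1 kcal/mol reaction energy between the minima at either end (counted from the reactants' complex, not from the separate molecules), in electronic energy. The potential aims to copy ωB97M-V in def2-TZVPD. A shift fitted to DFT on similar steps lowered the energy of the saddle point by three tenths of a kcal/mol.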